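`C[Si](C)(C)[C:8](=[CH2:5])[CH2:7][O:2][C:4]#[N:6]>>C[Si](C)(C)[C:8]([CH2:5][N:6]=[C:4]=[O:2])=[CH2:7]`

`FC(F)(F)[C:8](=[CH2:5])[CH2:7][O:2][C:4]#[N:6]>>FC(F)(F)[C:8]([CH2:5][N:6]=[C:4]=[O:2])=[CH2:7]`

The two reactions drawn here belong to one class: read from left to right, each is a [3,3]-sigmatropic rearrangement of an allylic cyanate or thiocyanate to an isocyanate or isothiocyanate.

What stays the same in the trimethylsilyl member and the trifluoromethyl member: the reactant is an allylic cyanate. Terminal methylene C5 is double-bonded to C8, and C8 is single-bonded to methylene C7. C7 carries O2, and O2 carries the cyano carbon C4, triple-bonded to N6. The bond changes are shared too. N6-C5 forms and O2-C7 breaks. C4-O2 rises to a double bond, C7-C8 rises to a double bond, and C8-C5 drops to a single bond. N6-C4 is drawn triple in the reactant and double in the product. At the transition state the reacting atoms N6, C4, O2, C7, C8 and C5 form a ring of six atoms. One group differs: C8 carries a trimethylsilyl group in the trimethylsilyl member and a trifluoromethyl group in the trifluoromethyl member. That group stands on a ring atom that neither forms nor breaks a bond as drawn, right next to C5 and C7, the two carbons that do. Each product is an allylic isocyanate: C5 carries N6, N6 is double-bonded to C4, C4 is double-bonded to O2, C7 is a terminal methylene, and C8 keeps its member's group.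

A gap is called only where it is larger than 1.0 kcal/mol; the two barriers have the same kind of zero: the reactant at its lowest located minimum; the numbers compared are electronic energies at B3LYP-D3(BJ)/def2-SVP; no structure is optimised anew in the solvent model: the geometries are the gas-phase ones.

In the gas phase one finds a barrier of 15.2 kcal/mol for the trimethylsilyl member and of 16.2 kcal/mol for the trifluoromethyl member: 1.0 kcal/mol apart, and so too close to call.

For the trimethylsilyl member the barrier in a conductor-like polarizable continuum model of toluene is 14.6 kcal/mol, for the trifluoromethyl member it is 16.1 kcal/mol, a gap of 1.5 kcal/mol with the trimethylsilyl member as the lower.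

Going from the gas phase to the conductor-like model of toluene, the barrier of the trimethylsilyl member moves by -0.6 kcal/mol, that of the trifluoromethyl member by -0.1 kcal/mol; the gap between the two, counted as the trifluoromethyl member's barrier less the trimethylsilyl member's, changes from +1.0 kcal/mol to +1.5 kcal/mol, by 0.5 kcal/mol.

Taking the counted pairs of the class together, 206 pairs of 148 reactions, the sizes of the moves have these medians: 0.6 kcal/mol for a barrier, 0.4 kcal/mol for a gap; for eight of ten gaps the move is 1.1 kcal/mol or less; among the 141 pairs with a called gap in the gas phase the order is the same in the conductor-like model of toluene for 137, the other way round for none and too close to call for 4; this pair is among those counted.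

With a further pair of the class in view, take the gap in the gas phase as the estimate of the gap in the conductor-like model of toluene, usually to within 1.1 kcal/mol; against a gap's 0.4 kcal/mol, a barrier's own median move is 0.6 kcal/mol: more, but not twice as much; none of these numbers says how accurate the continuum model is.

Here the gap moves by 0.5 kcal/mol, which is within the allowance of 1.1 kcal/mol; the order of the two is too close to call in the gas phase and called in the conductor-like model of toluene, with the trimethylsilyl member the lower.

How often such an estimate holds was counted on some computed cases of the class; for further cases it may hold less often.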